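In the labelled reaction `C=C(N1CCCC1)/[CH:4]=[CH:2]\[CH:9]=[CH:5]/[CH3:8]>>C=C(N1CCCC1)[CH2:4]/[CH:2]=[CH:9]\[CH:5]=[CH2:8]`, the terminal carbon C8 of the reactant is a methyl carbon that bears H8 and is bonded to C5. At the other end of the chain, C4 carries a vinyl carbon, and that vinyl carbon bears the nitrogen of a pyrrolidine ring and a terminal methylene. The double bonds C2-C4 and C5-C9 are joined through the single bond C9-C2.

The step drawn here, read from left to right, is a [1,5]-sigmatropic hydrogen shift. H8-C8 breaks and H8-C4 forms. C5-C9 and C2-C4 each drop to a single bond, while C9-C2 and C8-C5 each rise to a double bond.

The forecaster reasoned that the vinyl group would be conjugated with both chain double bonds in the reactant. It reasoned that a tetrahedral C4 in the product would cut this vinyl group off from the remaining diene. A monosubstituted alkene at C8-C5 would replace a disubstituted one at C5-C9 and would cost stabilization as well. Both changes should make the shift uphill. The forecaster thought that donation from the nitrogen-bearing vinyl carbon would raise the electron density at C4, which is probably mistaken, as the nitrogen donates mainly to the terminal methylene of its own vinyl group. The forecaster wrongly held that such density at C4 should disfavour the arrival of a proton-like hydrogen, when in fact it would attract one. The loss of conjugation was expected to begin already at the transition state. A barrier somewhat above that of an unsubstituted case would then be likely.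

For all that comes next, unless the sentence names something else, read every energy as electronic energy at ωB97M-V/def2-TZVP on geometries from B3LYP-D3(BJ)/def2-SVP in the gas phase and every barrier as measured from the reactant at its lowest located minimum. The calculation gives a 39.8 kcal/mol barrier at ωB97M-V/def2-TZVP//B3LYP-D3(BJ)/def2-SVP in the gas phase, in electronic energy, above the reactant at its lowest located minimum. The blind forecast of 36.0 kcal/mol for the barrier in electronic energy above the reactant at its lowest located minimum at ωB97M-V/def2-TZVP//B3LYP-D3(BJ)/def2-SVP in the gas phase was 3.8 kcal/mol too low.

This one saddle point carries several barriers, one for each kind of energy. Zero-point energy comes in with a 37.0 kcal/mol barrier at ωB97M-V/def2-TZVP//B3LYP-D3(BJ)/def2-SVP in the gas phase, in electronic energy with zero-point energy, above the reactant at its lowest located minimum. Enthalpy gives a 36.2 kcal/mol barrier at ωB97M-V/def2-TZVP//B3LYP-D3(BJ)/def2-SVP in the gas phase, in enthalpy, above the reactant at its lowest located minimum. Harmonic free energy appears as a 38.4 kcal/mol barrier at ωB97M-V/def2-TZVP//B3LYP-D3(BJ)/def2-SVP in the gas phase, in free energy (harmonic, 1 atm), above the reactant at its lowest located minimum. The other standard state gives a 38.4 kcal/mol barrier at ωB97M-V/def2-TZVP//B3LYP-D3(BJ)/def2-SVP in the gas phase, in free energy (harmonic, 1 M), above the reactant at its lowest located minimum.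

The treatment of low modes after Grimme gives each vibration an entropy between that of a harmonic oscillator and that of a free rotor, closer to the rotor the softer the vibration, and it leaves zero-point energy and enthalpy harmonic. That treatment yields a 38.1 kcal/mol barrier at ωB97M-V/def2-TZVP//B3LYP-D3(BJ)/def2-SVP in the gas phase, in free energy (low modes after Grimme, 1 atm), above the reactant at its lowest located minimum. Its counterpart on the other standard state is a 38.1 kcal/mol barrier at ωB97M-V/def2-TZVP//B3LYP-D3(BJ)/def2-SVP in the gas phase, in free energy (low modes after Grimme, 1 M), above the reactant at its lowest located minimum.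

The geometries can also stay fixed while the level of theory changes. Side by side, with the saddle point and the minima on both sides kept as optimised at B3LYP-D3(BJ)/def2-SVP, the barrier in electronic energy above the reactant at its lowest located minimum in the gas phase comes to 37.5 kcal/mol at B3LYP-D3(BJ)/def2-SVP, 40.2 kcal/mol at M06-2X/6-31G(d), 35.6 kcal/mol at PBE0-D3(BJ)/def2-SVP and 39.8 kcal/mol at ωB97M-V/def2-TZVP. With B3LYP-D3(BJ)/def2-SVP as the reference, M06-2X/6-31G(d)//B3LYP-D3(BJ)/def2-SVP gives a barrier, counted from the reactant at its lowest located minimum, that is 2.7 kcal/mol higher, in electronic energy in the gas phase. With B3LYP-D3(BJ)/def2-SVP as the reference, PBE0-D3(BJ)/def2-SVP//B3LYP-D3(BJ)/def2-SVP gives a barrier, counted from the reactant at its lowest located minimum, that is 1.9 kcal/mol lower, in electronic energy in the gas phase.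

What remains is where the step leads. The product stands at a 1.5 kcal/mol reaction energy at ωB97M-V/def2-TZVP//B3LYP-D3(BJ)/def2-SVP in the gas phase, in electronic energy, between the reactant and the product, each at its lowest located minimum. The blind forecast of 6.0 kcal/mol for the reaction energy in electronic energy between the reactant and the product, each at its lowest located minimum at ωB97M-V/def2-TZVP//B3LYP-D3(BJ)/def2-SVP in the gas phase was 4.5 kcal/mol too high. The path itself has a 1.9 kcal/mol reaction energy at ωB97M-V/def2-TZVP//B3LYP-D3(BJ)/def2-SVP in the gas phase, in electronic energy, between the minima at the two ends of the path. The geometry's own level gives a 3.5 kcal/mol reaction energy at B3LYP-D3(BJ)/def2-SVP in the gas phase, in electronic energy, between the minima at the two ends of the path.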